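Faced with `CC[N+:6](=[CH2:7])[O-:2].CN(C)/[CH:8]=[CH:3]/C#N>>CC[N:6]1[CH2:7][C@H:8](N(C)C)[C@@H:3](C#N)[O:2]1`, the forecaster thought of a strongly polarized alkene. The dimethylamino group at C8 was expected to push electron density toward C3, and the cyano group at C3 was expected to pull it. C3 should then be the nucleophilic end of the alkene, and C8 should be its electrophilic end.

What happens to the drawn atoms? As drawn, from left to right, this step is a 1,3-dipolar cycloaddition of a nitrone to an alkene. Partner A is `[CH2:7]=[N+:6]([O-:2])CC`, which bears O2, N6 and C7, and partner B is `CN(C)/[CH:8]=[CH:3]/C#N`, which bears C3 and C8. C7-C8 and O2-C3 form, and a five-membered ring closes on N6, C7, C8, C3 and O2. C7-N6 and C8-C3 each drop to a single bond.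

How hard should this pairing be? The forecaster reasoned that the nitrone oxygen would be the nucleophilic end and C7 the electrophilic end. It reasoned that the drawn pairing would join like with like, so the electronic match would be poor. The push-pull delocalization would stabilize the alkene and would make disrupting its double bond cost extra. Both effects were expected to raise the barrier. The forecaster judged that the unsubstituted methylene at C7 would spare C7-C8 any extra cost.

What should the saddle point look like? The forecaster argued that the mismatched polarity would favour a fairly synchronous transition state. It thought that the small methylene C7 would favour C7-C8 over O2-C3. It reasoned that the cyano group would already stabilize C3. C7-C8 was expected to be somewhat shorter than O2-C3, with both still long. It concluded that the transition state would be central.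

How far apart do the reacting atoms stand? The calculation locates a transition state with a single imaginary frequency of 482i cm-1, and the path has a single stage. The optimised structure has a C7-C8 distance of 1.95 Å at the transition state. The forecast of 2.15 Å for C7-C8 proved 0.20 Å too long. On the oxygen side, the same structure has an O2-C3 distance of 2.23 Å. The forecast of 2.28 Å for O2-C3 proved 0.05 Å too long, which counts as a hit. The finished ring carries a C7-C8 distance of 1.55 Å at the product end of the path and an O2-C3 distance of 1.44 Å.

The bond orders are of Wiberg's kind, in the IAO basis and the charges are IAO charges, at B3LYP-D3(BJ)/def2-SVP. How far have the bonds come? The saddle point carries a C7-C8 bond order of 0.53 at the transition state and an O2-C3 bond order of 0.30. The bonds already drawn between these atoms show a C7-N6 bond order of 1.27, a C8-C3 bond order of 1.32 and an N6-O2 bond order of 1.27. Counted as progress, C7-C8 stands at 55% of its change in bond order, and O2-C3 stands at 32% of its change in bond order. The two forming bonds have made 43% of their change in bond order on average. C7-C8 is further along than O2-C3 at the transition state. The two bonds form less synchronously than the forecaster expected. The blind forecast that the transition state would be central holds: this is a central transition state.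

What does the step cost? Here the level is ωB97M-V/def2-TZVP//B3LYP-D3(BJ)/def2-SVP in the gas phase, energies are told in electronic energy and a barrier is measured from the complex of the two partners, save where something else is named. Between the two ends of the path, the calculation arrives at a reaction energy that comes to -10.8 kcal/mol in electronic energy between the minima at the two ends of the path at ωB97M-V/def2-TZVP//B3LYP-D3(BJ)/def2-SVP in the gas phase. At the saddle point, partner A shows an electronic distortion energy of partner A of 16.8 kcal/mol at B3LYP-D3(BJ)/def2-SVP in the gas phase. Partner B shows an electronic distortion energy of partner B of 18.8 kcal/mol at B3LYP-D3(BJ)/def2-SVP in the gas phase. The computed structures also yield an electronic interaction energy of -18.4 kcal/mol between the two distorted partners at the transition state at B3LYP-D3(BJ)/def2-SVP in the gas phase. Counted from the separated molecules, the climb stands at a barrier of 17.1 kcal/mol in electronic energy above the separated molecules at B3LYP-D3(BJ)/def2-SVP in the gas phase. Counted from the complex, the step has a barrier of 30.2 kcal/mol in electronic energy above the complex of the two partners at ωB97M-V/def2-TZVP//B3LYP-D3(BJ)/def2-SVP in the gas phase. The blind forecast of 22.0 kcal/mol for the barrier in electronic energy above the complex of the two partners at ωB97M-V/def2-TZVP//B3LYP-D3(BJ)/def2-SVP in the gas phase proved 8.2 kcal/mol too low.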